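I begin with the drawn structures. The reaction as drawn: `C(C[C@H]([OH:2])C(C)(C)C)(=O)/C=C/C(C)(C)C.C1CCCN1c1cc[n+:9]([C:7](C(C)C)=O)cc1.CC(C([O-:4])=O)C>>C(=O)(/C=C/C(C)(C)C)C[C@H]([O:2][C:7](C(C)C)=O)C(C)(C)C.[OH:4]C(=O)C(C)C.c1[n:9]ccc(c1)N1CCCC1`

I read the left side. The substrate is a secondary alcohol. O2 carries H2. The carbon bearing O2 also carries a tert-butyl group and a methylene group. That methylene leads to a ketone, then to a carbon-carbon double bond, then to a second tert-butyl group. The isobutyryl pyrrolidinopyridinium has its positive charge on N9. C7 is bonded to N9, to a carbonyl oxygen and to an isopropyl group. A pyrrolidine ring is bonded to the ring carbon opposite N9. The isobutyrate has its negative charge on O4.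

Now the right side. I see an ester, a neutral acid and a neutral pyridine. I write the changes down. O2-C7 forms. H2-O4 forms. C7-N9 breaks. O2-H2 breaks.

The drawing shows an acyl transfer from an acyl pyridinium ion to an alcohol, with a carboxylate taking the proton.

The forecaster saw the drawings, the changing bonds, the method and what was asked, but no number. The forecaster pictured one concerted event from a tight ion pair. The forecaster reasoned that electrostatics would hold that ion pair firmly. It reasoned that the transition state would give up some of this attraction. It expected the neutralising of charge to offset much of that cost. It judged the acylating partner a very strong acylating agent. It thought the tert-butyl group and the isopropyl group would push the barrier up. The forecaster concluded on one figure for the barrier.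

For the lengths, the forecaster thought the pyridine a good leaving group. It thought the C7-N9 bond weak at rest, and it expected that bond to stretch. It reasoned that removal of H2 would make O2 strongly nucleophilic, so it expected O2 fairly close to C7.

I turn to the calculation. Both energies and geometries were produced by the neural network potential OrbMol v2. The potential approximates ωB97M-V with def2-TZVPD. Electronic energies were corrected by a small network taught on similar steps at the potential's target DFT level. Barriers count from the path's first minimum, in gas-phase electronic energy; at the reactant end the molecules lie together as one complex.

How high is the step? The computation finds a barrier that comes to 5.4 kcal/mol. The blind forecast of 13.0 kcal/mol for the barrier was 7.6 kcal/mol too high. For the step as drawn, I note a reaction energy that comes to -21.6 kcal/mol from the first minimum to the last, with the products still together as one complex. The barrier is counted from one conformer and arrangement of the partners, and a lower one is not ruled out.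

Now the geometry, and I take the proton. The optimised structures place O2-H2 at 1.00 Å at the path's reactant end. Next I read O2-H2 at 1.15 Å in the transition structure with H2-O4 at 1.28 Å in the transition state. I also note H2-O4 measuring 0.98 Å at the end of the path. Bond orders are Wiberg's, by GFN2-xTB. The proton's two bonds carry an O2-H2 bond order of 0.45 at the transition state and an H2-O4 bond order of 0.36.

Now the new carbon-oxygen bond. The saddle geometry has an O2-C7 distance of 1.90 Å in the transition structure. The forecast of 1.70 Å for O2-C7 turned out 0.20 Å too short. I write down O2-C7 at 1.36 Å at the product end. For this bond I also record an O2-C7 bond order of 0.37 at the saddle point.

The carbon-nitrogen bond remains. It carries a C7-N9 bond order of 0.81. In length I read C7-N9 at 1.48 Å at the start of the path and C7-N9 at 1.54 Å at the saddle point. The forecast of 1.95 Å for C7-N9 turned out 0.41 Å too long. Zero-point energy is left out of the electronic energies, while a hydrogen moves in this step. At the end of this path the pyridine has left the carbon; a shallow tetrahedral adduct on the way is not ruled out at the reference level.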